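`C=[C:8]=[C:6](O)[C:1]1(C)O[CH2:5]1`

Two bonds carry this step: C5-C8 forms and C1-C5 breaks. The starting material `C=[C:8]=[C:6](O)[C:1]1(C)O[CH2:5]1` holds C1 and C5 in an epoxide with the ring oxygen; C1 also bears a methyl group and is joined to C6, the allene carbon that carries the hydroxyl group. C8 is the central carbon of the allene. In the product `C=[C:8]1[C:6](O)=[C:1](C)O[CH2:5]1` the methylene C5 has left C1 and sits on C8, while it keeps its oxygen. C1-C6 rises to a double bond and C6-C8 drops to a single bond, and the terminal methylene on C8 stays as it was. The three-membered ring of the starting material is gone and the product is a five-membered ring built from the oxygen, C1, C6, C8 and C5.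

At the saddle point the reacting atoms C1, C5, C8 and C6 form a ring of four atoms. The saddle point and the minima on both sides of it were optimised at B3LYP-D3(BJ)/def2-SVP, and the other levels are single points on those geometries. How high is the climb for moving a carbon from C1 to C8 in this way? And how does the answer depend on the level that is asked?

A word on conventions comes before any energy: what follows is electronic energy at B3LYP-D3(BJ)/def2-SVP in the gas phase wherever nothing else is named, with each barrier counted from the minimum at the reactant end of the path.

The shifts come next. For the one further level, set against B3LYP-D3(BJ)/def2-SVP, M06-2X/def2-TZVP//B3LYP-D3(BJ)/def2-SVP raises the barrier, counted from the minimum at the reactant end of the path, by 5.2 kcal/mol, both in electronic energy in the gas phase. For the other, set against B3LYP-D3(BJ)/def2-SVP, ωB97M-V/def2-TZVP//B3LYP-D3(BJ)/def2-SVP raises the barrier, counted from the minimum at the reactant end of the path, by 4.4 kcal/mol, both in electronic energy in the gas phase.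

Now the barriers themselves, in the same order: on the geometries optimised at B3LYP-D3(BJ)/def2-SVP, the saddle point's and those of the minima on both sides, the barrier in electronic energy above the minimum at the reactant end of the path in the gas phase comes to 47.9 kcal/mol at B3LYP-D3(BJ)/def2-SVP, 53.2 kcal/mol at M06-2X/def2-TZVP and 52.4 kcal/mol at ωB97M-V/def2-TZVP.

What does the ring change return once the saddle point is passed? At the geometry's own level the calculation finds a -42.2 kcal/mol reaction energy in electronic energy between the minima at the two ends of the path at B3LYP-D3(BJ)/def2-SVP in the gas phase. The next level yields a -37.9 kcal/mol reaction energy in electronic energy between the minima at the two ends of the path at M06-2X/def2-TZVP//B3LYP-D3(BJ)/def2-SVP in the gas phase. The remaining level comes out with a -38.9 kcal/mol reaction energy in electronic energy between the minima at the two ends of the path at ωB97M-V/def2-TZVP//B3LYP-D3(BJ)/def2-SVP in the gas phase.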